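A: On seeing the structures, the forecaster thought of a decarboxylation through a cyclic array. The reactant is `[H]/N=C(\C=O)C(C)C(=O)O`, and it ends as `[H]/N=C1/C(C)C1O` and `O=C=O`.

B: Spell out the bonds for me.

A: In the labelled form, `[H]/N=C(\[CH:8]=[O:6])[CH:3](C)[C:1](=O)[OH:2]`, the acid group hangs on C3. C3-C1 breaks and O2-H2 breaks. C3-C8 forms and O6-H2 forms. The reacting atoms form a ring of six atoms at the transition state. The new carbon-carbon bond closes a small carbon ring in the product.

B: What did the forecaster make of that small ring?

A: The forecaster reasoned that the cost of closing the small ring would have to be paid within the same step. It reasoned that the forming bond would be geometrically awkward. It thought that the developing negative character at C3 would find support only through the imine carbon. The forecaster concluded that the barrier should exceed that of an ordinary decarboxylation of this type.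

B: And the place of the saddle point?

A: The forecaster assumed that the products would lie above the reactant in energy. From that the forecaster inferred that the transition state should be late. It expected C3-C8 to be fairly short for a forming bond, and it expected the proton to be on its way toward O6.

B: Then the geometry comes next. How long is the new carbon-carbon bond at the saddle point?

A: The calculation gives a C3-C8 distance of 2.05 Å at the transition state. On that length: the forecast of 2.05 Å for C3-C8 came out exactly right, which counts as a hit.

B: And the proton?

A: On the receiving side the calculation gives an O6-H2 distance of 1.10 Å, and on the side it leaves an O2-H2 distance of 1.34 Å. On the distance to O6: the forecast of 1.25 Å for O6-H2 came out 0.15 Å too long, which counts as a hit.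

B: What moves in the imaginary mode?

A: The calculation finds a single imaginary frequency of 787i cm-1. Within it, of the stretching of the four forming and breaking bonds in the imaginary mode, O2-H2 makes up 59%, and of the stretching of the four forming and breaking bonds in the imaginary mode, O6-H2 makes up 31%.

B: Now the height. State the convention before any energy.

A: For what comes next, the level is M06-2X/def2-TZVP//B3LYP-D3(BJ)/def2-SVP in the gas phase and the energies are given in electronic energy, unless something else is named; a barrier is counted from the minimum at the reactant end of the path. The calculation gives a 16.9 kcal/mol reaction energy in electronic energy between the minima at the two ends of the path at M06-2X/def2-TZVP//B3LYP-D3(BJ)/def2-SVP in the gas phase. For the climb it gives a barrier in electronic energy above the minimum at the reactant end of the path at M06-2X/def2-TZVP//B3LYP-D3(BJ)/def2-SVP in the gas phase that comes to 62.0 kcal/mol. On the barrier: the blind forecast of 47.0 kcal/mol for the barrier in electronic energy above the minimum at the reactant end of the path at M06-2X/def2-TZVP//B3LYP-D3(BJ)/def2-SVP in the gas phase came out 15.0 kcal/mol too low.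

B: That leaves the look of the transition state. How far have the bonds come?

A: A word on the measure: the bond orders are of Wiberg's kind, in the IAO basis and the charges are IAO charges, at B3LYP-D3(BJ)/def2-SVP. By that measure C3-C8 stands at 41% of its change in bond order at the transition state, and C3-C1 stands at 50% of its change in bond order. For the two bonds to the proton, O6-H2 stands at 59% of its change in bond order, and O2-H2 stands at 61% of its change in bond order.

B: And over all four?

A: The calculation says that the four forming and breaking bonds have made 53% of their change in bond order on average, with a synchronicity of 0.91 at the transition state. On the position of the saddle point: the blind forecast that the transition state would be late does not hold: the saddle point is central.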